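`C[N:8]([N:4]=O)[N:1](C)[CH3:5]`

Start with the ring: at the saddle point the reacting atoms C5, N1, N8 and N4 form a ring of four atoms, and the step it belongs to is `C[N:8]([N:4]=O)[N:1](C)[CH3:5]>>C/[N:8]=[N:1]/C.O=[N:4][CH3:5]`. Reading the left side: N8 carries a methyl group, N4 and N1. N4 is the nitrogen of the nitroso group. N1 carries two methyl groups, and C5 is the carbon of one of them. On the right stand two molecules: `C/[N:8]=[N:1]/C`, with N8 and N1 doubly bonded, and `[CH3:5][N:4]=O`, where C5 is bonded to N4. So the drawing asks for four bond changes in the same step. C5-N4 forms. C5-N1 breaks, and N8-N4 breaks. N8-N1 rises to a double bond.

The saddle point and the minima on both sides were optimised at B3LYP-D3(BJ)/def2-SVP in the gas phase; every other level in these notes is a single point on those geometries. Open questions for later me: how high is the climb to this saddle point, what does the reaction energy come to, and how far do those numbers differ from level to level?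

Conventions, written down once: barriers are counted from the minimum at the reactant end of the path; unless something else is named they are given in electronic energy, in the gas phase, at B3LYP-D3(BJ)/def2-SVP. The shift of C5 faces a barrier in electronic energy above the minimum at the reactant end of the path at B3LYP-D3(BJ)/def2-SVP in the gas phase that comes to 72.4 kcal/mol. For the whole step the calculation also has a reaction energy in electronic energy between the minima at the two ends of the path at B3LYP-D3(BJ)/def2-SVP in the gas phase that comes to 21.7 kcal/mol.

Next on my list is the single point that keeps the basis set. The shift of C5 now faces a barrier in electronic energy above the minimum at the reactant end of the path at B3LYP/def2-SVP//B3LYP-D3(BJ)/def2-SVP in the gas phase that comes to 72.9 kcal/mol. Its counterpart for the whole step is a reaction energy in electronic energy between the minima at the two ends of the path at B3LYP/def2-SVP//B3LYP-D3(BJ)/def2-SVP in the gas phase that comes to 19.7 kcal/mol. Written as a shift, going from B3LYP-D3(BJ)/def2-SVP to B3LYP/def2-SVP//B3LYP-D3(BJ)/def2-SVP, in electronic energy in the gas phase, moves the barrier, counted from the minimum at the reactant end of the path, by 0.6 kcal/mol, which counts as about the same.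

Then functional and basis set both change. The shift of C5 here meets a barrier in electronic energy above the minimum at the reactant end of the path at ωB97M-V/def2-TZVP//B3LYP-D3(BJ)/def2-SVP in the gas phase that comes to 76.2 kcal/mol. For the whole step this single point has a reaction energy in electronic energy between the minima at the two ends of the path at ωB97M-V/def2-TZVP//B3LYP-D3(BJ)/def2-SVP in the gas phase that comes to 15.9 kcal/mol. Written the same way, going from B3LYP-D3(BJ)/def2-SVP to ωB97M-V/def2-TZVP//B3LYP-D3(BJ)/def2-SVP, in electronic energy in the gas phase, raises the barrier, counted from the minimum at the reactant end of the path, by 3.9 kcal/mol.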